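`CS[C:8](=[S:6])[O:4][C@@H:2]1C(=O)CCC[CH2:3]1`

Both molecules have C8 bonded to a methylsulfanyl group, to the thiocarbonyl sulfur S6 and to O4, and O4 is bonded to C2. The group on O4 is what varies. In the 2-oxocyclohexyl member, `CS[C:8](=[S:6])[O:4][C@@H:2]1C(=O)CCC[CH2:3]1`, C2 belongs to a six-membered carbon ring and is bonded directly to the ketone carbonyl carbon, while C3 is the ring methylene on its other side. In the 3,3,3-trifluoropropyl member, `CS[C:8](=[S:6])[O:4][CH2:2][CH2:3]C(F)(F)F`, C2 is an open-chain methylene and C3 is a methylene bearing the trifluoromethyl group. The change therefore sits on C2 and C3 themselves, the two atoms that lose a bond. H3-S6 forms, H3-C3 breaks and C2-O4 breaks. The reacting atoms form a ring of six atoms at the transition state.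

The forecaster reasoned that C2 would carry some positive character in the cyclic transition state. It thought that a secondary ring carbon should tolerate this better than a primary one. The forecaster expected the new double bond to be conjugated with the ring carbonyl, and it argued that the transition state should share in that stabilisation. It judged that the inductive pull of the ring carbonyl on C2 should count for less. The trifluoromethyl group was thought to pull electron density away from both reacting carbons and should leave an unstabilised alkene. The forecaster concluded that the cyclic ketone would have the lower barrier by a clear margin.

Unless something else is named, an energy here is an electronic energy at ωB97M-V/def2-TZVP on geometries from B3LYP-D3(BJ)/def2-SVP in the gas phase, and a barrier is counted from the reactant at its lowest located minimum. The blind forecast that the 2-oxocyclohexyl member would have the lower barrier holds: the barrier in electronic energy above the reactant at its lowest located minimum at ωB97M-V/def2-TZVP//B3LYP-D3(BJ)/def2-SVP in the gas phase for the 2-oxocyclohexyl member, 44.6 kcal/mol, is lower than that for the 3,3,3-trifluoropropyl member, 46.7 kcal/mol. On the size of the difference, the blind forecast of 4.0 kcal/mol for the gap by which the 2-oxocyclohexyl member would lie below the other, both barriers taken in electronic energy above the reactant at its lowest located minimum at ωB97M-V/def2-TZVP//B3LYP-D3(BJ)/def2-SVP in the gas phase, came out 1.9 kcal/mol too large, which counts as a hit. In the calculation, the barrier in electronic energy above the reactant at its lowest located minimum at ωB97M-V/def2-TZVP//B3LYP-D3(BJ)/def2-SVP in the gas phase of the 2-oxocyclohexyl member lies 2.1 kcal/mol below that of the 3,3,3-trifluoropropyl member. For comparison, the barrier in electronic energy above the reactant at its lowest located minimum at B3LYP-D3(BJ)/def2-SVP in the gas phase for the 2-oxocyclohexyl member, 37.7 kcal/mol, is lower than that for the 3,3,3-trifluoropropyl member, 41.1 kcal/mol.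

What differs at the transition state? Charges are IAO charges and bond orders are Wiberg bond orders in the IAO basis, at B3LYP-D3(BJ)/def2-SVP. The transition state is central in both members. Start at C3, the carbon that gives up H3: the share of its change in bond order that H3-C3 has made at the transition state of the 2-oxocyclohexyl member, 33%, is smaller than that at the transition state of the 3,3,3-trifluoropropyl member, 47%. The other end of the transfer is S6, and here the share of its change in bond order that H3-S6 has made at the transition state of the 2-oxocyclohexyl member, 28%, is smaller than that at the transition state of the 3,3,3-trifluoropropyl member, 43%. The two members are about the same in the share of its change in bond order that C2-O4 has made and the charge on H3, all at the transition state. At the transition state of the 2-oxocyclohexyl member, C2-O4 is further along than H3-S6, and C2-O4 is further along than H3-C3 at the transition state of the 2-oxocyclohexyl member.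

For the end of the step, the reaction energy in electronic energy between the separate, relaxed molecules of the two sides at ωB97M-V/def2-TZVP//B3LYP-D3(BJ)/def2-SVP in the gas phase for the 2-oxocyclohexyl member, 8.1 kcal/mol, is lower than that for the 3,3,3-trifluoropropyl member, 14.3 kcal/mol. The charges on the reacting atoms complete the comparison. At C2, the charge on C2 at the transition state of the 2-oxocyclohexyl member, 0.02 e, is more positive than that at the transition state of the 3,3,3-trifluoropropyl member, -0.06 e. At the sulfur end, the charge on S6 at the transition state of the 2-oxocyclohexyl member, -0.17 e, is more negative than that at the transition state of the 3,3,3-trifluoropropyl member, -0.14 e. C3 bears H3 in the reactant, and here the charge on C3 at the transition state of the 2-oxocyclohexyl member, -0.25 e, is more positive than that at the transition state of the 3,3,3-trifluoropropyl member, -0.33 e.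

Does the charge on C3 at the transition state go along with the barrier in this pair?

In this pair the lower barrier in electronic energy above the reactant at its lowest located minimum at ωB97M-V/def2-TZVP//B3LYP-D3(BJ)/def2-SVP in the gas phase goes with the less negative charge on C3 at the transition state.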